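`c1cncc([C:1](c2cccnc2)=[O+:3][O-:7])c1.[NH3:5]`

How high is the climb for a step that has to join N5 to C1 and hand H5 over to O7? We write the reaction on the board: `c1cncc([C:1](c2cccnc2)=[O+:3][O-:7])c1.[NH3:5]>>c1cncc([C:1](c2cccnc2)([O:3][OH:7])[NH2:5])c1`. As drawn, from left to right, this step is an addition of an N-H bond across a carbonyl oxide. Partner A is `[O-:7][O+:3]=[C:1](c1cccnc1)c1cccnc1`, which bears C1, O3 and O7, and partner B is `[NH3:5]`, which bears N5 and H5.

Let us read the left side. C1 carries two pyridine rings and a double bond to O3; O3 bears a formal positive charge and is bonded to O7, which bears a formal negative charge. Now the right side. C1 holds both rings, N5 and O3, each by a single bond, and O3 is bonded to O7, which carries the former H5. So two bonds form, C1-N5 and O7-H5, one breaks, N5-H5, and C1-O3 drops to a single bond.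

Three questions stand on the board before we come to any energy. Where do the reacting atoms sit at the saddle point? Which bond has come furthest there? Which partner gives electrons?

We take the geometry to begin with. The optimised saddle point shows 1.99 Å for C1-N5 and 1.69 Å for O7-H5 and 1.07 Å for N5-H5 at the transition state. As yardsticks we take an N5-H5 distance of 1.03 Å at the reactant end of the path, a C1-N5 distance of 1.46 Å at the product end of the path and an O7-H5 distance of 0.98 Å.

To compare the bonds we turn to bond orders, and by bond order is meant the Wiberg bond order in the IAO basis, by charge the IAO charge, at B3LYP-D3(BJ)/def2-SVP. C1-N5 stands at 40% of its change in bond order at the transition state. N5-H5 stands at 17% of its change in bond order, and O7-H5 stands at 16% of its change in bond order. C1-N5 is further along than O7-H5 at the transition state, and at the transition state, N5-H5 is less advanced than C1-N5. Along the path O7-H5 and N5-H5 change together. Where does this saddle point lie between the two ends? This is an early transition state, and on average the three forming and breaking bonds stand at 24% of their change in bond order at the transition state. The path runs in one stage.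

Now the electrons. Partner B has given up 0.25 e of charge at the transition state, and partner A has taken up 0.25 e of charge at the transition state.

What does it cost to bend each partner into shape? For the energies we fix our terms: the level is ωB97M-V/def2-TZVP//B3LYP-D3(BJ)/def2-SVP in the gas phase, the energies are given in free energy (harmonic, 1 M) and a barrier is counted from the separated molecules, unless something else is named. The electronic distortion energy of partner B at B3LYP-D3(BJ)/def2-SVP in the gas phase, 3.0 kcal/mol, is smaller than that of partner A, 16.5 kcal/mol. Against that cost stands an electronic interaction energy of -23.1 kcal/mol between the two distorted partners at the transition state at B3LYP-D3(BJ)/def2-SVP in the gas phase.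

Back to the question we opened with: how high is the climb? The calculation gives a barrier of 7.6 kcal/mol above the separated molecules, in free energy (harmonic, 1 M) at ωB97M-V/def2-TZVP//B3LYP-D3(BJ)/def2-SVP in the gas phase. And where does the step end? It closes with a -31.9 kcal/mol reaction energy between the separate, relaxed molecules of the two sides, in free energy (harmonic, 1 M) at ωB97M-V/def2-TZVP//B3LYP-D3(BJ)/def2-SVP in the gas phase.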